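Same on both sides of this step: every bond, the central triazine ring, the pyrazine ring with its trifluoromethyl group, and the other difluorocyclohexyl arm, all in this drawing: `n1cc(nc(c1)-c1nc(NC2CCC(CC2)(F)F)nc([NH:1][CH:8]2[CH2:9][CH2:4][C:6]([F:7])([F:2])[CH2:5][CH2:3]2)n1)C(F)(F)F`. The moving part is the carbon ring C6-C4-C9-C8-C3-C5, with N1 on C8 and both F2 and F7 on C6, across the ring from C8.

The step is a cyclohexane ring passing out of its chair. The chair is the one in which F2 on C6 is axial, F7 on C6 is equatorial and N1 on C8 is axial. The path starts from this chair, which need not be the lower one. The ring sets out as a chair and ends as a twist-boat. OrbMol v2 (a neural network potential) provided the coordinates and energies.

The forecaster started from a plain cyclohexane ring, with its familiar climb to a half-chair-like transition state and a twisted form sitting well above the chair, and argued that this ring ought to come in under both reference values. The first reason was the starting chair, judged the less favourable form, with the triazinyl amino group on C8 in gauche contact with the axial hydrogens on C4 and C5. That penalty looked modest, as the nitrogen is small where it attaches and can turn its aryl plane away, but the twist-boat offered a pseudo-equatorial-like position that relieved much of it, and most of it came off both barrier and product. The other reason was the pair of fluorines on C6, where a compressed angle between them and a slightly opened ring angle gave the ring extra tolerance for torsion, and axial F2 shed its contacts with hydrogens as the ring twisted. This trimmed the barrier a little further, though carbon-fluorine bonds eclipsing neighbouring carbon-hydrogen bonds offset part of the gain and left the twist-boat almost untouched. The triazine substituents and the other difluorocyclohexyl arm were treated as spectators.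

Now the calculated profile. Barriers count from the starting form, as gas-phase electronic energy, except where stated. The ring gets out of its start over a barrier of 9.5 kcal/mol in electronic energy. The barrier is that of a single starting conformer. For the barrier in electronic energy the forecast stood at 9.2 kcal/mol, 0.3 kcal/mol too low. The same profile gives 5.2 kcal/mol in electronic energy for the reverse step. The step ends 4.3 kcal/mol above its start in electronic energy. For end minus start in electronic energy the guess, 4.3 kcal/mol, equals what was computed. Adding the thermal terms gives a barrier of 9.8 kcal/mol in free energy at 298 K, low modes treated after Grimme. In free energy at 298 K, end minus start is 4.5 kcal/mol. In the chair the ring's puckering amplitude is 0.55 Å, at the transition state 0.56 Å, in the twist-boat 0.74 Å.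

Worth noting where these energies come from. The potential imitates ωB97M-V in def2-TZVPD. A last note for the margin, on what this path covers. Other ways out of this chair, and the other chair, were not computed.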